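At the reactant end of the path each of the two partners has all the bonds it is drawn with. The step is drawn as `C/[N+:2]([O-:8])=[CH:4]/C1CC1.FC(F)[C:7]#[CH:1]>>C[N:2]1[O:8][C:7](C(F)F)=[CH:1][C@H:4]1C1CC1`. The step drawn here, read from left to right, is a 1,3-dipolar cycloaddition of a nitrone to an alkyne.

The nitrone is a chain of three atoms, O8, N2 and C4. N2 carries a methyl group and a formal positive charge, O8 is bonded to N2 alone and carries a formal negative charge, and C4 is double-bonded to N2 and bears one hydrogen and a cyclopropyl ring. The alkyne offers two carbons joined by a triple bond: C1 bears one hydrogen, and C7 bears the difluoromethyl group. As drawn, two bonds form. C4-C1 is a new bond between the carbon end of the nitrone and the hydrogen-bearing carbon of the alkyne. O8-C7 is a new bond between the oxygen end of the nitrone and the carbon with the difluoromethyl group. The product therefore holds a ring of five atoms, in the order N2, O8, C7, C1, C4. In that ring C4-N2, a double bond in the nitrone, is a single bond, and C1-C7, a triple bond in the alkyne, is a double bond. N2-O8 is drawn single on both sides of the arrow, and the product carries neither formal charge.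

Following these changes along the path takes energies and bond orders. Unless something else is named, an energy here is an electronic energy at B3LYP-D3(BJ)/def2-SVP in the gas phase, and a barrier is counted from the complex of the two partners. Bond orders are Wiberg bond orders in the IAO basis and charges are IAO charges.

The atoms to watch are C4 and C1 on one side and O8 and C7 on the other. 3% into the stretch of the path in which the bonds change, the electronic energy at B3LYP-D3(BJ)/def2-SVP in the gas phase stands at 6.1 kcal/mol above the complex of the two partners; C4-C1 is 2.68 Å long (bond order 0.05), O8-C7 is 2.49 Å long (0.06).

Where does the transition state lie? The transition state lies at 42% of the stretch of the path in which the bonds change. How high is the barrier there? The calculation gives a barrier of 14.8 kcal/mol in electronic energy above the complex of the two partners at B3LYP-D3(BJ)/def2-SVP in the gas phase. Beside it stands a barrier of 16.3 kcal/mol in electronic energy above the complex of the two partners at ωB97M-V/def2-TZVP//B3LYP-D3(BJ)/def2-SVP in the gas phase. How far have the two forming bonds changed at that point? The two forming bonds have made 31% of their change in bond order at the transition state, on average: by that measure (under 40% early, over 60% late) it is early; where it lies on the way, in per cent of the stretch, is another measure. Along the path the bonds change in one stage.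

On the product side of the transition state, attention returns to C4-C1 and O8-C7. 98% into the stretch of the path in which the bonds change, the electronic energy at B3LYP-D3(BJ)/def2-SVP in the gas phase stands at 29.1 kcal/mol below the complex of the two partners; C4-C1 is 1.57 Å long (bond order 0.95), O8-C7 is 1.43 Å long (0.98). At 98% of that stretch the path is not yet at its end: the energy there lies 12.4 kcal/mol above the minimum at the product end of the path. The computed step has a -41.5 kcal/mol reaction energy in electronic energy between the minima at the two ends of the path at B3LYP-D3(BJ)/def2-SVP in the gas phase.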